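Student: In `CC(C)(C)O[C@@H:6]([O:4][CH:7]=[CH2:8])[CH:2]=[CH2:1]>>CC(C)(C)O/[CH:6]=[CH:2]\[CH2:1][CH2:8][CH:7]=[O:4]`, of the bond from the acetal carbon to the vinyl ether oxygen and the bond joining the two terminal methylene carbons, which has come furthest at the transition state?

Tutor: As drawn, the reactant is an acetal carbon bearing a tert-butoxy group, a vinyloxy group and a vinyl group. The product is an aldehyde whose chain ends in a tert-butyl enol ether. C8-C1 forms and O4-C6 breaks, and the reacting atoms form a chair ring of six atoms at the transition state.

In the order reactant end of the path, transition state, product end, the bonds that change have these Wiberg orders (IAO basis, at B3LYP-D3(BJ)/def2-SVP): C8-C1 0.00, 0.25, 0.99; O4-C6 0.90, 0.33, 0.00; C7-O4 1.05, 1.38, 1.90; C6-C2 0.99, 1.28, 1.83; C8-C7 1.88, 1.56, 1.00; C2-C1 1.97, 1.61, 1.02.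

O4-C6 is the link between the vinyloxy oxygen and the acetal carbon, C8-C1 the link between the two terminal alkene carbons, and the calculation finds that at the transition state O4-C6, which breaks, has gone through 64% of its change in bond order, the most among the bonds that form or break, and C8-C1, which forms, through 25%, the least.

A synchronicity of 1 would mean that the bonds that form or break (C8-C1 and O4-C6) have all gone through the same share of their change in bond order at the transition state; it is 0.57, and the bonds that only change their order are not counted in it.

In the mode that belongs to the single imaginary frequency of 336i cm-1 at the transition state, O4-C6 and C8-C1 share the stretching of the two forming and breaking bonds about evenly: 50% and 50%.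

In e, and once more in the order reactant end of the path, transition state, product end, the labelled atoms bear these IAO charges, at B3LYP-D3(BJ)/def2-SVP: C8 -0.37, -0.34, -0.28; C7 0.07, 0.13, 0.28; O4 -0.36, -0.48, -0.40; C6 0.27, 0.20, 0.06; C2 -0.15, -0.18, -0.21; C1 -0.28, -0.23, -0.23.

O4 is the oxygen of the vinyloxy group, bonded to the acetal carbon in the reactant and drawn as the aldehyde oxygen in the product; the largest shift toward negative charge among the labelled atoms on the way to the transition state is O4's: 0.12 e.

Reactant end of the path, transition state, product end: in that order, the sum of the Wiberg orders of the changing bonds that end at one atom: O4 (O4-C6 and C7-O4): 1.95, 1.71, 1.90, the transition state's the lowest of the three.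

For this step, which turns the vinyloxy group into the aldehyde group, the computed result is a 30.0 kcal/mol barrier in electronic energy above the reactant at its lowest located minimum at ωB97M-V/def2-TZVP//B3LYP-D3(BJ)/def2-SVP in the gas phase.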